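Which bonds have to be made and broken, and between which labelled atoms, in `C/[N:8]=[N+:1](\C)[N-:4]C.C[C:5]#[C:2]Br>>C[N:8]1[N:1](C)[N:4](C)[C:2](Br)=[C:5]1C`?

As drawn, from left to right, this step is a 1,3-dipolar cycloaddition of an azimine to an alkyne.

Two bonds have to be made: N8-C5 forms at one end of the azimine, and N4-C2 forms at the other. No bond breaks outright as drawn. N8-N1 drops to a single bond, and C5-C2, a triple bond in the alkyne, is a double bond in the product.

What sits at these atoms in the two molecules? The azimine is a chain of three nitrogens, each with one methyl group. N1, at the centre, bears the formal positive charge, N4 bears the formal negative charge, and N8 is the nitrogen doubly bonded to N1. The alkyne has a methyl group on C5 and a bromine atom on C2.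

What does the product look like? Its five-membered ring runs through N8, N1, N4, C2 and C5, and it carries no formal charge.

Barriers are heights above the separated molecules; nothing was optimised in a solvent model: the gas-phase geometries are kept, and the energy in such a model is computed on them as they are; barriers are told in electronic energy, at B3LYP-D3(BJ)/def2-SVP.

From a conductor-like polarizable continuum model of acetonitrile to the SMD (solvation model based on density) continuum model of acetonitrile this step's barrier goes from 20.2 kcal/mol to 19.3 kcal/mol, and the shift is -0.9 kcal/mol.

Among the steps counted for the class, 418 in all, the median of the shifts is -1.0 kcal/mol, and -1.5 kcal/mol to -0.5 kcal/mol is the span of eight in ten; this step is one of the counted; it lies within that span.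

Turning to a further step of this class, the barrier in the SMD model of acetonitrile is estimated as the one in the conductor-like model of acetonitrile less 1.0 kcal/mol; the margin on that is 0.5 kcal/mol (so far does the span reach from its median); the margin speaks of the shift alone and leaves open whether either model is right.

Worked through for this step, 20.2 kcal/mol less 1.0 kcal/mol equals 19.2 kcal/mol, beside 19.3 kcal/mol computed in the SMD model of acetonitrile, so that 0.1 kcal/mol lies between the two, inside the margin; had nothing been taken off, 0.9 kcal/mol would lie between the two.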